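`C[Se@@:3](=[O:7])[CH2:5][CH2:2]C(F)(F)F`

Five atoms make up the ring in which the bonds change at the saddle point: Se3, O7, H2, C2 and C5 of the reaction `C[Se@@:3](=[O:7])[CH2:5][CH2:2]C(F)(F)F>>C[Se:3][OH:7].FC(F)(F)[CH:2]=[CH2:5]`. The step drawn here, read from left to right, is a selenoxide syn elimination. The reactant `C[Se@@:3](=[O:7])[CH2:5][CH2:2]C(F)(F)F` is a single open-chain molecule. As drawn, its selenium atom Se3 carries three groups: a methyl group, the oxygen O7 on a double bond, and the methylene carbon C5 of an unbranched three-carbon chain. The selenium centre is drawn with a defined configuration. C5 bears two hydrogens and is joined to C2. C2 is also a methylene carbon: it bears H2, a second hydrogen and the trifluoromethyl group, whose carbon ends the chain. O7 carries no hydrogen in the reactant. Along the bonds of the reactant, O7 reaches H2 through Se3, C5 and C2. The methyl group on Se3 and the trifluoromethyl group on C2 keep all their bonds as drawn. Five bonds change. The H2-C2 bond breaks and the H2-O7 bond forms. The C5-Se3 bond breaks. The Se3-O7 bond drops to a single bond, and the C2-C5 bond rises to a double bond. Two molecules result. In the selenium product `C[Se:3][OH:7]`, Se3 has single bonds to the methyl group and to O7, O7 now bears the former H2, and no configuration is drawn at selenium. In the alkene `FC(F)(F)[CH:2]=[CH2:5]`, C2 now bears one hydrogen and the trifluoromethyl group, and C5 is a methylene end. B3LYP-D3(BJ)/def2-SVP, gas phase, for energies, geometries and harmonic frequencies alike; in this class one molecule passes through the saddle point, and both barriers count from the reactant at its lowest located minimum. Vibrations keep half a quantum each even at absolute zero: the zero-point energy; its change on the way to the saddle point goes into the barrier. In electronic energy 15.7 kcal/mol, with zero-point energy 12.1 kcal/mol: this reaction's correction comes to -3.6 kcal/mol. Over 69 counted reactions of the class: a median of -3.6 kcal/mol, -3.9 kcal/mol to -3.3 kcal/mol for four in five. A margin of 0.3 kcal/mol around the electronic barrier less 3.6 kcal/mol took in at least four in five of these reactions: keep it for a further reaction. Here: 15.7 kcal/mol less 3.6 kcal/mol leaves 12.1 kcal/mol, against 12.1 kcal/mol computed: 0.0 kcal/mol apart, inside the margin.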